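The question is which bonds change in `C[N:6]([SiH3:4])[C:7](c1ccc([N+](=O)[O-])cc1)=[O:9]>>C/[N:6]=[C:7](\c1ccc([N+](=O)[O-])cc1)[O:9][SiH3:4]`, and what sits at the reacting atoms. Si4-O9 has to be made and Si4-N6 has to be broken. The step drawn here, read from left to right, is a 1,3-shift of a silyl group from nitrogen to oxygen.

Each side is a single molecule, and the two are isomers. On the left stands an amide, `C[N:6]([SiH3:4])[C:7](=[O:9])c1ccc([N+](=O)[O-])cc1`. Its nitrogen, N6, has three partners: a methyl group, the silicon Si4 and the carbonyl carbon C7. Si4 carries three hydrogens. C7 is doubly bonded to O9 and singly bonded to a benzene ring. That six-membered ring bears a nitro group para to C7, and the nitro group holds the only formal charges of the molecule, plus on its nitrogen and minus on one of its oxygens.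

On the right stands a silyl imidate, `C/[N:6]=[C:7](/[O:9][SiH3:4])c1ccc([N+](=O)[O-])cc1`. C7-O9 drops to a single bond. N6-C7 rises to a double bond. N6 is left with two partners, the methyl carbon and C7. O9 now has two partners, C7 and Si4, where on the left it had C7 alone.

The comparison is of electronic energies in the gas phase; a reaction energy is the difference between the reactant and the product, each at its lowest located minimum; both levels are run on one set of geometries, from B3LYP-D3(BJ)/def2-SVP. This step's reaction energy reads 4.6 kcal/mol at B3LYP-D3(BJ)/def2-SVP and 2.9 kcal/mol at ωB97M-V/def2-TZVP, a shift of -1.7 kcal/mol. For this class (198 counted steps), the shift has its median at -1.7 kcal/mol; -2.9 kcal/mol to -1.3 kcal/mol holds eight of ten; among those counted, this step lies inside that span. As to a further step of the class, take 1.7 kcal/mol off its reaction energy at B3LYP-D3(BJ)/def2-SVP to estimate the one at ωB97M-V/def2-TZVP, give or take 1.2 kcal/mol (how far the span above reaches from its median); it is the shift's spread that the margin measures: how near either level comes to the true value is another matter. Worked on this step, 4.6 kcal/mol less 1.7 kcal/mol makes 2.9 kcal/mol: the value at ωB97M-V/def2-TZVP, to the tenth.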